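Which bonds change in the step `C[C:1](=[CH2:7])[CH:8]=[O:4].C1C[CH:3]=[CH:5]O1>>C[C:1]1=[CH:8][O:4][C@H:5]2OCC[C@H:3]2[CH2:7]1`, and what margin does its barrier give for a further step of its class? As drawn, from left to right, this step is a hetero-Diels-Alder reaction of a heterodiene with an alkene.

The ring of atoms in which the bonds change at the saddle point has six members, C7, C1, C8, O4, C5 and C3, and the transition state is endo. The heterodiene is methacrolein: C8 bears one hydrogen and a double bond to O4, and it is joined to C1, which carries a methyl group and a double bond to the methylene end C7. The alkene is dihydrofuran, a five-membered ring with one oxygen. C5 of its double bond bears the ring oxygen, and C3 bears a ring methylene group.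

Two bonds form: C7-C3 and O4-C5. C8-O4, C7-C1 and C3-C5 each drop to a single bond, and C1-C8 rises to a double bond. The product holds a new six-membered ring that shares C3 and C5 with the five-membered ring, and C5 now bears two oxygens.

B3LYP-D3(BJ)/def2-SVP, gas phase, for energies, geometries and harmonic frequencies alike; in this class two molecules meet at the saddle point, and both barriers count from the separated molecules. A barrier with zero-point energy is the electronic barrier plus the change in the energy that vibrations retain at absolute zero. This step has an electronic barrier of 13.9 kcal/mol; with zero-point energy it stands at 15.7 kcal/mol: a correction of +1.8 kcal/mol. 153 steps counted for the class: a median correction of +1.7 kcal/mol, four in five between +1.4 kcal/mol and +2.0 kcal/mol; this step's correction lies inside that range. On a further step of the class add 1.7 kcal/mol to the electronic barrier and keep a margin of 0.3 kcal/mol: that held in at least four of five counted steps. Applied here the rule yields 15.6 kcal/mol, the calculation 15.7 kcal/mol; that leaves 0.1 kcal/mol, which is inside the margin. On the same geometries the more reliable ωB97M-V/def2-TZVP gives this step an electronic barrier of 21.5 kcal/mol.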